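`COC[N+:8]([BH3-:4])=[CH2:6]`

Two bonds are in play, H4-C6 and B4-H4, in this reaction: `COC[N+:8]([BH3-:4])=[CH2:6]>>COC[N:8]([BH2:4])[CH3:6]`. The step drawn here, read from left to right, is a hydride shift from boron to carbon in the Lewis adduct of a borane and an imine. The step starts from the Lewis adduct of the borane and the imine, and the B-N bond stays; the saddle point and the path are computed here for that adduct alone, in the gas phase. The reactant is one molecule with a positive formal charge on N8 and a negative one on B4. N8 carries three partners: B4, a methoxymethyl group, and C6 through a double bond. B4 bears three hydrogens, H4 among them, and C6 is a methylene end with two hydrogens. H4-C6 forms and B4-H4 breaks, with H4 passing from B4 to C6, and C6-N8 drops to a single bond. In the product C6 is a methyl group on a nitrogen with no formal charge. B4 has two hydrogens left and no formal charge. All barriers rest on electronic energies from B3LYP-D3(BJ)/def2-SVP; as its zero a barrier has the reactant at its lowest located minimum; the geometries are those optimised in the gas phase, and a solvent model enters by single-point energies on them. This step has a barrier of 30.1 kcal/mol in the gas phase and one of 31.7 kcal/mol in a conductor-like polarizable continuum model of toluene, and the shift is +1.6 kcal/mol. Across the 108 steps counted in this class, this change of medium moves the barrier by +1.4 kcal/mol in the median; +1.0 kcal/mol to +1.8 kcal/mol covers eight of ten steps; this step, itself counted, lies within that span. When a further step of the class is taken up, the estimate of the barrier in the conductor-like model of toluene is the value in the gas phase plus 1.4 kcal/mol, the margin being 0.4 kcal/mol (so far does the span reach from its median); what the margin covers is the shift's spread among the counted steps, not a model's error. Carried out on this step, the rule gives 30.1 kcal/mol plus 1.4 kcal/mol, that is 31.5 kcal/mol, while the conductor-like model of toluene gives 31.7 kcal/mol, so that 0.2 kcal/mol lies between the two, inside the margin; without the 1.4 kcal/mol of the rule the gap is 1.6 kcal/mol.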